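`FC(F)(F)[C:1]1=[CH:8][C@@H:7](c2ccccc2)[O:9]1>>FC(F)(F)[C:1](/[CH:8]=[CH:7]/c1ccccc1)=[O:9]`

`FC(F)(F)[C:1]1=[CH:8][C@@H:7](F)[O:9]1>>FC(F)(F)[C:1](/[CH:8]=[CH:7]/F)=[O:9]`

The two reactions shown share their class: either one, taken from left to right as drawn, is a four-electron ring opening of a 2H-oxete.

The phenyl member and the fluoro member share their frame: the left-hand side of each is a four-membered ring of three carbon atoms and one oxygen atom, and the right-hand side of each is an open chain. On the left-hand side, the ring runs from C1 through C8 and C7 to O9 and closes back onto C1. There C1 carries the trifluoromethyl group and a double bond to C8, while C7 is a saturated carbon with one hydrogen atom and the group that varies. The bond O9-C7 breaks, and the ring is gone. O9-C1 rises to a double bond, which makes a carbonyl group at C1. C1-C8 drops to a single bond. C8-C7 rises to a double bond, drawn trans, with C1 on one end and the varied group on the other. The one group changed from one member to the other stands on C7: a phenyl group in the phenyl member, a fluorine atom in the fluoro member. On the left-hand side it sits on an atom of the breaking bond O9-C7, and on the right-hand side on that same atom, now an end of the new carbon-carbon double bond.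

Gas phase and electronic energy are common to the four reaction energies; which member has the lower, that is the more negative, reaction energy is said only for differences above 1.0 kcal/mol; the four numbers rest on the structures optimised at B3LYP-D3(BJ)/def2-SVP; for both members the reaction energy is taken between the reactant and the product, each at its lowest located minimum, right-hand side less left-hand side. The phenyl member has a reaction energy of -28.1 kcal/mol at M06-2X/def2-TZVP, the fluoro member one of -22.6 kcal/mol; the two differ by 5.5 kcal/mol, with the phenyl member the lower. The reaction energies at ωB97M-V/def2-TZVP are -27.6 kcal/mol (the phenyl member) and -22.8 kcal/mol (the fluoro member); the two differ by 4.8 kcal/mol, with the phenyl member the lower. On paper, the fluoro member's reaction forwards and the phenyl member's backwards add up to an exchange, whose energy is the fluoro member's reaction energy less the phenyl member's. The phenyl member's reaction energy shifts by +0.5 kcal/mol between M06-2X/def2-TZVP and ωB97M-V/def2-TZVP; the fluoro member's shifts by -0.2 kcal/mol; the difference between the two changes by 0.7 kcal/mol, from +5.5 kcal/mol to +4.8 kcal/mol. Within the class (368 counted pairs from 264 reactions), by size, reaction energies shift by 0.3 kcal/mol in the median and differences change by 0.4 kcal/mol; eight in ten differences change by no more than 0.8 kcal/mol; a lower member can be named at M06-2X/def2-TZVP in 296 pairs: at ωB97M-V/def2-TZVP the same member is lower in 280, the other in none, and the call is too close in 16; this pair was itself counted. On a further pair from this class, carry the difference at M06-2X/def2-TZVP over unchanged; eight times out of ten the difference at ωB97M-V/def2-TZVP lies within 0.8 kcal/mol of that; of the 296 ranked pairs the ranking survives in 280; single reaction energies are shifted no more than differences in this class: 0.3 kcal/mol against 0.4 kcal/mol in the median; agreement between the two settings is counted; the accuracy of either level is a separate matter. In this pair the difference changes by 0.7 kcal/mol, within the rule's 0.8 kcal/mol; the phenyl member stays the lower member, at M06-2X/def2-TZVP and at ωB97M-V/def2-TZVP.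

How often such an estimate holds was counted on some computed cases of the class; for further cases it may hold less often.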